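Read as drawn, the reaction `CO[C-:5]([CH:1]=[CH2:2])[N+:8]#[C:3]C>>CO[C:5]1=[CH:1][CH2:2][C:3](C)=[N:8]1` has a methoxy group on C5, a methyl group on C3, and a vinyl group, made of C1 and C2, joined to C5. The step drawn here, read from left to right, is a 1,5-electrocyclisation of a C-vinyl nitrile ylide.

What is the reactant? It is an open chain with no ring. C5 bears a formal negative charge and has three neighbours: the oxygen of the methoxy group, C1 and N8. N8 bears a formal positive charge and stands between C5 and C3, joined to C3 by a triple bond. C1 carries one hydrogen and a double bond to C2. C2 is the methylene end of the chain. C3, at the other end of the reacting atoms, carries the methyl group and no hydrogen.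

Which atoms have to meet? Along the chain the reacting atoms run C2, C1, C5, N8, C3, so the two ends are C2 and C3. C3-C2 forms between them. One bond forms and none breaks.

What becomes of the double bond of the vinyl group? C1-C2 drops to a single bond, and C5-C1 rises to a double bond.

What is new in the product? `CO[C:5]1=[CH:1][CH2:2][C:3](C)=[N:8]1` is a neutral five-membered ring that holds one nitrogen, N8. C2 is now a ring methylene between C1 and C3. C3 bears its methyl group and a double bond to N8, and C5 bears the methoxy group and the new double bond to C1. The formal charges are gone.

The geometries come from B3LYP-D3(BJ)/def2-SVP; the barriers, electronic energies in the gas phase, count from the reactant at its lowest located minimum. This step's barrier reads 10.5 kcal/mol at M06-2X/def2-TZVP and 7.8 kcal/mol at ωB97M-V/def2-TZVP, a move by -2.7 kcal/mol. In its class, 39 steps computed alike, the same change comes to -2.8 kcal/mol in the median and to between -3.2 kcal/mol and -2.6 kcal/mol in eight of ten: this step lies inside that span. Add the class's median to a barrier at M06-2X/def2-TZVP: in eight of ten or more of these steps the sum lay within 0.4 kcal/mol of the barrier at ωB97M-V/def2-TZVP; on a next step of the class allow for as much. This step's own sum, 7.7 kcal/mol, misses its barrier at ωB97M-V/def2-TZVP by 0.1 kcal/mol: within the allowance; taken as it is, the barrier at M06-2X/def2-TZVP misses that at ωB97M-V/def2-TZVP by 2.7 kcal/mol; this step is itself among the 39 steps counted.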